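For `[NH:7]=[CH2:2].C[C:9](N)([OH:3])[CH:4]=O>>C[C:9](N)=[O:3].O=[CH:4][CH2:2][NH2:7]`, with C2-C4 and N7-H3 to be made and C4-C9 and H3-O3 to be broken, what barrier belongs to this step?

The steps classed with this one are steps that start from two molecules, taken from a public data set and computed anew; they share one pattern of bonds with it: a carbon-carbon bond forms, a hydrogen-nitrogen bond forms, a carbon-carbon bond breaks, a hydrogen-oxygen bond breaks, a carbon-oxygen single bond becomes a double bond and a carbon-nitrogen double bond becomes a single bond. For the class it counts which bonds change and which of them share an atom, nothing else in the molecules; no member has more than 10 non-hydrogen atoms.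

Let us take the two molecules in turn. The imine `[NH:7]=[CH2:2]` has a double bond between C2 and N7; C2 carries two hydrogens and N7 carries one. Its partner `C[C:9](N)([OH:3])[CH:4]=O` is an aldehyde whose formyl carbon C4 is attached to C9. That carbon C9 carries four groups: a methyl group, an amino group, the hydroxyl group made of O3 and H3, and the formyl group through C4. C4 itself bears one hydrogen and a doubly bonded oxygen. Neither molecule carries a formal charge.

Now the changes. C4-C9 breaks and C2-C4 forms, so the formyl group passes from C9 to C2. H3-O3 breaks and N7-H3 forms, so H3 passes from O3 to N7. C9-O3 rises to a double bond, and C2-N7 drops to a single bond. At the saddle point the reacting atoms form a ring of six atoms: C2, N7, H3, O3, C9 and C4, the first two from the imine and the other four from its partner.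

What comes out is the amide `C[C:9](N)=[O:3]`, where O3 is now a carbonyl oxygen on C9, and the amino aldehyde `O=[CH:4][CH2:2][NH2:7]`, where C2 is a methylene carbon between the formyl carbon and an amino nitrogen bearing two hydrogens.

B3LYP-D3(BJ)/def2-SVP for energies, geometries and harmonic frequencies alike, ideal gases at 298.15 K and 1 atm each; in this class two molecules meet at the saddle point, and barriers count from the separated molecules. From electronic to Gibbs free energy a barrier adds three changes: zero-point energy, thermal enthalpy, and entropy times minus the temperature. For this step the calculation gives 32.3 kcal/mol in electronic energy and 43.7 kcal/mol in free energy: its correction is +11.4 kcal/mol. Two molecules become one unit at the saddle point, so free motion turns into vibration: the entropy term alone comes to +12.9 kcal/mol. The class is counted over 129 steps: their median correction is +11.1 kcal/mol, and four in five of them fall between +9.9 kcal/mol and +12.4 kcal/mol; the step told here lies inside that range. On a further step of the class add 11.1 kcal/mol to the electronic barrier and keep a margin of 1.3 kcal/mol: that held in at least four of five counted steps. Here: 32.3 kcal/mol plus 11.1 kcal/mol makes 43.4 kcal/mol, against 43.7 kcal/mol computed: 0.3 kcal/mol apart, inside the margin. On the same geometries the more reliable ωB97M-V/def2-TZVP gives this step an electronic barrier of 44.0 kcal/mol.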